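`N#CC/[CH:1]=[CH:4]/[CH2:7][O:2][C:9]#[N:8]`

A cyanomethyl group sits on C1 and the oxygen O2 of a cyanate sits on C7 in the reaction `N#CC/[CH:1]=[CH:4]/[CH2:7][O:2][C:9]#[N:8]>>N#CC[C@@H:1]([CH:4]=[CH2:7])[N:8]=[C:9]=[O:2]`.

The step drawn here, read from left to right, is a [3,3]-sigmatropic rearrangement of an allylic cyanate or thiocyanate to an isocyanate or isothiocyanate.

What is the reactant? It is an open chain. A cyano group is joined through a methylene carbon to C1, and C1 is double-bonded to C4. C4 is joined to the methylene carbon C7, and C7 carries O2. O2 is bonded to C9, and C9 is triple-bonded to N8. The double bond C4-C1 is drawn trans. C1 and N8 are linked through C4, C7, O2 and C9, five bonds in all.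

What is the product? C1 bears a hydrogen, the cyanomethyl group, a vinyl group made of C4 and C7, and N8. N8, C9 and O2 make up the isocyanate group, in which C9 is double-bonded to both N8 and O2. C7 is the terminal methylene carbon of the vinyl group. Four different groups stand on C1, and the product is drawn with a defined configuration at that atom.

Which bonds form and which break? One bond forms and one breaks. N8-C1 forms, a new bond between the cyanate nitrogen and the carbon that bears the cyanomethyl group. O2-C7 breaks, and the oxygen leaves the methylene carbon.

Which bonds change their order as drawn? There are four. C9-O2 rises to a double bond. C7-C4 rises to a double bond. N8-C9 drops to a double bond. C4-C1 drops to a single bond.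

What stands on the reacting atoms? At the saddle point these atoms form a ring of six atoms: C1, C4, C7, O2, C9 and N8, in that sequence. The cyanomethyl group on C1 is their one carbon substituent. Its cyano carbon stands two bonds from C1. C4 and C7 bear hydrogens alone, and O2, C9 and N8 bear neither hydrogen nor any other substituent.

Where on its path does the saddle point of this step lie, and where does it stand among the steps of its class?

Energies are electronic, at B3LYP-D3(BJ)/def2-SVP in the gas phase, counted from the minimum at the reactant end of the path; how far a bond has come means the share made of its change in Wiberg bond order between the path's two ends. This step's barrier is 13.7 kcal/mol and its reaction energy -30.7 kcal/mol. The saddle point has N8-C1 at 2.41 Å (bond order 0.18) and O2-C7 at 2.01 Å (bond order 0.36).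

38%: so far, on the mean, the two forming and breaking bonds have come at the saddle point; over 162 steps of the class, computed alike, the median is 38%, and the middle eight tenths run from 34% to 41%: this step lies inside that span. Of these steps the half with a reaction energy of -29.8 kcal/mol or under has its saddle points at a median of 36%, the other half at 40%: in this class the bonds have come less far at the saddle points of the more downhill steps; this step is of the more downhill half. The 87 classes computed alike, cut in three by their median reaction energies: in the most downhill third (-107.9 kcal/mol to -31.5 kcal/mol) the classes' saddle points lie at a median of 27%, in the middle third at 39%, in the third at the uphill end (-9.5 kcal/mol to +39.7 kcal/mol) at 51%; this step's class, at -29.8 kcal/mol, is of the middle third; for related steps textbooks know this direction, the more downhill the earlier the saddle point, as the Hammond postulate. Within 4 points of the median of this step's class: there lie eight of ten or more of its steps, and so much a next step of the class has to allow for; less far the more downhill that next step is.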